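`CC/[N:4]=[C:2](\C)[N:8](c1ccco1)[C:7](C)=O>>CC[N:4](/[C:2](C)=[N:8]/c1ccco1)[C:7](C)=O`

`CC/[N:4]=[C:2](\C)[N:8](C1CC1)[C:7](C)=O>>CC[N:4](/[C:2](C)=[N:8]/C1CC1)[C:7](C)=O`

The two reactions shown share their class: either one, taken from left to right as drawn, is a 1,3-shift of an acyl group between the two nitrogens of an amidine.

Single change between the two drawings: the group on N8 is a 2-furyl ring in the 2-furyl member and a cyclopropyl ring in the cyclopropyl member. The 2-furyl ring has five atoms, one of them oxygen, and joins N8 through a ring carbon; the cyclopropyl ring has three carbons and joins N8 through one of them. Left-hand side, both members: N8 carries that group, the acetyl group through C7, and a single bond to C2; C2 carries a double bond to N4, and N4 has the ethyl group. Right-hand side, both members: the acetyl group stands on N4, with C7-N4 new and C7-N8 gone. Going by the drawings, N8-C2 rises to a double bond and C2-N4 drops to a single bond. The changed group sits directly on N8, an atom whose bonds change, on both sides. On the left, C2 and C7 are each bonded to N8. On the right, C2 is still bonded to N8, while N4 and C7 lie further off from the group.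

Two reaction energies within 1.0 kcal/mol of each other are too close to call; otherwise the more negative one is named as the lower; one definition serves both members: right-hand side less left-hand side, taken between the reactant and the product, each at its lowest located minimum; neither the kind of energy nor the medium changes: each number is an electronic reaction energy in the gas phase; the same structures, those optimised at B3LYP-D3(BJ)/def2-SVP, are used at both levels.

Taken at B3LYP-D3(BJ)/def2-SVP, the reaction energy is -8.0 kcal/mol in the 2-furyl member's case and -3.9 kcal/mol in the cyclopropyl member's; the 2-furyl member's reaction energy is the lower of the two, by 4.1 kcal/mol.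

At ωB97M-V/def2-TZVP, -4.0 kcal/mol is computed as the reaction energy of the 2-furyl member, -2.0 kcal/mol as that of the cyclopropyl member; the 2-furyl member's reaction energy is the lower of the two, by 2.0 kcal/mol.

Subtracting the 2-furyl member's reaction energy from the cyclopropyl member's gives the energy of a formal exchange: the cyclopropyl member's reaction forwards, the 2-furyl member's backwards.

From B3LYP-D3(BJ)/def2-SVP to ωB97M-V/def2-TZVP, +4.0 kcal/mol is the shift of the 2-furyl member's reaction energy and +1.9 kcal/mol that of the cyclopropyl member's; with its sign, the difference is +4.1 kcal/mol before and +2.0 kcal/mol after the change, 2.1 kcal/mol apart.

In this class, where 71 pairs of 64 reactions are counted, the median sizes are 0.6 kcal/mol for the shift of a reaction energy and 0.8 kcal/mol for the change of a difference; in eight pairs out of ten the change stays at 1.5 kcal/mol or less; a lower member can be named at B3LYP-D3(BJ)/def2-SVP in 42 pairs: at ωB97M-V/def2-TZVP the same member is lower in 32, the other in none, and the call is too close in 10; that count includes this pair.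

In the case of one more pair from this class, take the difference as it stands at B3LYP-D3(BJ)/def2-SVP and use that value at ωB97M-V/def2-TZVP: eight pairs out of ten stay within 1.5 kcal/mol; in 32 of the 42 ranked pairs the lower member stays the same; in this class one reaction energy alone shifts no more than a difference changes: 0.6 kcal/mol against 0.8 kcal/mol in the median; whether either level is right in itself, these counts do not say.

This pair's own difference changes by 2.1 kcal/mol between the two settings, outside the rule's 1.5 kcal/mol; at B3LYP-D3(BJ)/def2-SVP as at ωB97M-V/def2-TZVP, the lower reaction energy belongs to the 2-furyl member.

How often such an estimate holds was counted on some computed cases of the class; for further cases it may hold less often.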